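`N#Cc1c(O)c2c(-c3ccc(O)cc3)[c:1]([I:3])sc2[nH]c1=O.[Cu:4]<-1(<-[n]2ccccc2-c2cccc[n]21)[O:2]C`

We begin with what stays the same on both sides of the step: the fused thiophene and pyridone rings keep their cyano, hydroxyl and hydroxyphenyl groups, and Cu4 keeps the ligands it carries from the outset. We put the whole step on the board: `N#Cc1c(O)c2c(-c3ccc(O)cc3)[c:1]([I:3])sc2[nH]c1=O.[Cu:4]<-1(<-[n]2ccccc2-c2cccc[n]21)[O:2]C>>[Cu:4]<-1([I:3])([c:1]2sc3[nH]c(=O)c(c(O)c3c2-c2ccc(cc2)O)C#N)([O:2]C)<-[n]2c(cccc2)-c2[n]1cccc2`

On the left, C1 sits in the thiophene ring, bonded to the ring sulfur and to I3, and the neighbouring ring carbon carries the hydroxyphenyl group. What happens here is an oxidative addition of an aryl halide to a neutral copper complex. We keep both sides of the drawing in view as we go. The origin of both energies and geometries is OrbMol v2 (a neural network potential).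

Now we read what sits on the metal. An arrow in the drawing is a bond whose two electrons come from the ligand. The ligands on Cu4 at the start include bipyridine and methoxide, and on the right Cu4 also holds C1 and I3. In the drawing Cu4-C1 and Cu4-I3 form while C1-I3 breaks.

The drawing leaves several things open, and we list them on the board. Where do the two partners sit before the step begins? At the start the two molecules lie together as one complex. The aryl halide is not yet bound to Cu4 at the start, and its approach is part of the climb. Which spin state do we assign? All three points were calculated as singlets.

How far has I3 moved away from C1 when we reach the top of the climb? At the saddle point C1-I3 reads 2.29 Å; it is 2.07 Å at the start and 2.99 Å at the end. What do the new contacts on Cu4 look like along the way? At the saddle point Cu4-C1 is 2.04 Å, at the end 1.88 Å, and Cu4-I3 moves from 2.58 Å in the transition structure to 2.48 Å at the end. What about the methoxide, which stays on the metal throughout? Cu4-O2 goes from 1.93 Å in the transition state to 1.85 Å at the end.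

Next we turn to the angles at Cu4. What happens between C1 and I3? The angle C1-Cu4-I3 runs from 58° in the transition structure to 86° at the end. And between the methoxide and the aryl carbon? The angle O2-Cu4-C1 runs from 102° at the saddle point to 93° at the end.

What remains is the energy profile, and we prepare the scale first. OrbMol v2 imitates ωB97M-V/def2-TZVPD, and a small network taught at this level on like steps corrected the electronic energies. What does the step cost, and where does it land? Energies are gas-phase electronic energy, measured from the first minimum. We write down a climb of 19.9 kcal/mol to the saddle point. A single conformer and arrangement of the partners was followed, and a lower one may exist. The second minimum sits 10.6 kcal/mol above the first, and next to it we write 9.3 kcal/mol for the reverse step. Just this one step of the cycle was computed. One nitrogen of the chelating ligand is held only loosely by copper once this step has ended.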